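Bonds to make in `C/[N+:5]([CH2-:6])=[CH:3]\C#N.C/[CH:7]=[N:1]/C>>C[N:5]1[CH2:6][C@H:7](C)[N:1](C)[C@@H:3]1C#N`: C3-N1 and C6-C7. Nothing drawn breaks outright. N1-C7 and C3-N5 each drop to a single bond. In the ylide, N5 carries the formal plus charge and C6 the formal minus; C3 holds the cyano group. On the imine, C7 and N1 each hold a methyl group. Closing both new bonds gives a ring of five atoms, in the order N5, C6, C7, N1, C3, and the product has no formal charges.

The step drawn here, read from left to right, is a 1,3-dipolar cycloaddition of an azomethine ylide to an imine.

Geometry note: the saddle point, which has the endo shape, and the minima on both sides were optimised at B3LYP-D3(BJ)/def2-SVP. Every other level here is a single point on those geometries. So, questions for later me: how high is the barrier at the geometry's own level, what does each other level give, and how far does each one stand from the geometry's own number?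

The setting, unless another is named: electronic energy, B3LYP-D3(BJ)/def2-SVP, the gas phase, with a barrier measured from the separated molecules. For the step above, the calculation finds a 5.0 kcal/mol barrier at B3LYP-D3(BJ)/def2-SVP in the gas phase, in electronic energy, above the separated molecules.

Now the single points. With the basis set kept and the dispersion term left off, there is a 13.7 kcal/mol barrier at B3LYP/def2-SVP//B3LYP-D3(BJ)/def2-SVP in the gas phase, in electronic energy, above the separated molecules. The other basis set, with the dispersion term on, comes with an 8.6 kcal/mol barrier at B3LYP-D3(BJ)/def2-TZVP//B3LYP-D3(BJ)/def2-SVP in the gas phase, in electronic energy, above the separated molecules. Another functional enters with a 6.5 kcal/mol barrier at PBE0-D3(BJ)/def2-TZVP//B3LYP-D3(BJ)/def2-SVP in the gas phase, in electronic energy, above the separated molecules. The remaining functional appears on both basis sets. On the first one it has a 6.4 kcal/mol barrier at ωB97X-D/def2-SVP//B3LYP-D3(BJ)/def2-SVP in the gas phase, in electronic energy, above the separated molecules. On the second, the single point carries a 9.6 kcal/mol barrier at ωB97X-D/def2-TZVP//B3LYP-D3(BJ)/def2-SVP in the gas phase, in electronic energy, above the separated molecules.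

Now the reaction energies, product against the two reactants, in the same order. The geometry's own level has a -44.4 kcal/mol reaction energy at B3LYP-D3(BJ)/def2-SVP in the gas phase, in electronic energy, between the separate, relaxed molecules of the two sides. With the dispersion term left off, the step shows a -37.0 kcal/mol reaction energy at B3LYP/def2-SVP//B3LYP-D3(BJ)/def2-SVP in the gas phase, in electronic energy, between the separate, relaxed molecules of the two sides. The other basis set brings a -37.1 kcal/mol reaction energy at B3LYP-D3(BJ)/def2-TZVP//B3LYP-D3(BJ)/def2-SVP in the gas phase, in electronic energy, between the separate, relaxed molecules of the two sides. Next comes a -47.9 kcal/mol reaction energy at PBE0-D3(BJ)/def2-TZVP//B3LYP-D3(BJ)/def2-SVP in the gas phase, in electronic energy, between the separate, relaxed molecules of the two sides. The remaining functional has a -55.2 kcal/mol reaction energy at ωB97X-D/def2-SVP//B3LYP-D3(BJ)/def2-SVP in the gas phase, in electronic energy, between the separate, relaxed molecules of the two sides on the first basis set. On the second basis set, the step has a -48.4 kcal/mol reaction energy at ωB97X-D/def2-TZVP//B3LYP-D3(BJ)/def2-SVP in the gas phase, in electronic energy, between the separate, relaxed molecules of the two sides.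

Back to the barrier, for the distance of each level from the geometry's own number. Beginning with the level that leaves off the dispersion term, in electronic energy in the gas phase, the change from B3LYP-D3(BJ)/def2-SVP to B3LYP/def2-SVP//B3LYP-D3(BJ)/def2-SVP raises the barrier, counted from the separated molecules, by 8.7 kcal/mol. For the other basis set, in electronic energy in the gas phase, the change from B3LYP-D3(BJ)/def2-SVP to B3LYP-D3(BJ)/def2-TZVP//B3LYP-D3(BJ)/def2-SVP raises the barrier, counted from the separated molecules, by 3.6 kcal/mol. Turning to the next functional, in electronic energy in the gas phase, the change from B3LYP-D3(BJ)/def2-SVP to PBE0-D3(BJ)/def2-TZVP//B3LYP-D3(BJ)/def2-SVP raises the barrier, counted from the separated molecules, by 1.5 kcal/mol. For the remaining functional on the first basis set, in electronic energy in the gas phase, the change from B3LYP-D3(BJ)/def2-SVP to ωB97X-D/def2-SVP//B3LYP-D3(BJ)/def2-SVP raises the barrier, counted from the separated molecules, by 1.4 kcal/mol. On its second basis set, in electronic energy in the gas phase, the change from B3LYP-D3(BJ)/def2-SVP to ωB97X-D/def2-TZVP//B3LYP-D3(BJ)/def2-SVP raises the barrier, counted from the separated molecules, by 4.6 kcal/mol.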